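`C[C:5]([O:3][C@@H:9](C(N)=O)[CH:2]=[CH2:4])=[CH2:6]`

A: Two bonds carry this step. C6-C4 forms, and O3-C9 breaks. The reactant is `C[C:5]([O:3][C@@H:9](C(N)=O)[CH:2]=[CH2:4])=[CH2:6]` and the product is `C[C:5](=[O:3])[CH2:6][CH2:4]/[CH:2]=[CH:9]/C(N)=O`.

B: Take me along the chain between those two bonds.

A: C6 is the methylene end of the enol ether and is double-bonded to C5. C5 bears a methyl group and O3. O3 is bonded to C9, which bears the amide group. C9 is bonded to C2, and C2 is double-bonded to the methylene end C4.

B: And the bonds in between?

A: C5-O3 rises to a double bond and C9-C2 rises to a double bond. C6-C5 drops to a single bond and C2-C4 drops to a single bond. What comes out is a methyl ketone and an alkene next to the amide group.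

B: What does the saddle point look like?

A: The reacting atoms form a ring of six atoms there, in a boat shape, with the amide carbonyl group s-cis to the forming C9-C2 double bond. The saddle point and the minima on both sides were optimised at B3LYP-D3(BJ)/def2-SVP in the gas phase. All other levels are single points on those structures.

B: Then my questions. How high is the barrier at each level? What is the reaction energy? How does each of the other levels shift the barrier against the geometry's own level?

A: The convention comes before any number: energies are given in electronic energy at B3LYP-D3(BJ)/def2-SVP in the gas phase, unless something else is named, and a barrier is counted from the reactant at its lowest located minimum.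

B: The barriers, then.

A: Level by level, keeping the structures of the saddle point and of the minima on both sides as B3LYP-D3(BJ)/def2-SVP gave them, the barrier in electronic energy above the reactant at its lowest located minimum in the gas phase is 26.1 kcal/mol at B3LYP-D3(BJ)/def2-SVP, 25.4 kcal/mol at B3LYP-D3(BJ)/def2-TZVP, 34.2 kcal/mol at M06-2X/6-311+G(d,p), 32.1 kcal/mol at ωB97X-D/6-311+G(d,p) and 33.3 kcal/mol at ωB97X-D/def2-TZVP.

B: Now the reaction energy at the geometry's own level.

A: The calculation finds a -22.7 kcal/mol reaction energy in electronic energy between the separate, relaxed molecules of the two sides at B3LYP-D3(BJ)/def2-SVP in the gas phase.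

B: And with the second basis set under that name?

A: There it comes out as a -22.4 kcal/mol reaction energy in electronic energy between the separate, relaxed molecules of the two sides at B3LYP-D3(BJ)/def2-TZVP//B3LYP-D3(BJ)/def2-SVP in the gas phase.

B: The next level in the row?

A: The single points yield a -21.3 kcal/mol reaction energy in electronic energy between the separate, relaxed molecules of the two sides at M06-2X/6-311+G(d,p)//B3LYP-D3(BJ)/def2-SVP in the gas phase.

B: And the remaining two?

A: Computed in turn are a -24.9 kcal/mol reaction energy in electronic energy between the separate, relaxed molecules of the two sides at ωB97X-D/6-311+G(d,p)//B3LYP-D3(BJ)/def2-SVP in the gas phase and a -24.0 kcal/mol reaction energy in electronic energy between the separate, relaxed molecules of the two sides at ωB97X-D/def2-TZVP//B3LYP-D3(BJ)/def2-SVP in the gas phase.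

B: Now the shifts of the barrier, in the same order.

A: Set against B3LYP-D3(BJ)/def2-SVP, B3LYP-D3(BJ)/def2-TZVP//B3LYP-D3(BJ)/def2-SVP moves the barrier, counted from the reactant at its lowest located minimum, by 0.7 kcal/mol, which counts as about the same, both in electronic energy in the gas phase.

B: Next.

A: Set against B3LYP-D3(BJ)/def2-SVP, M06-2X/6-311+G(d,p)//B3LYP-D3(BJ)/def2-SVP raises the barrier, counted from the reactant at its lowest located minimum, by 8.1 kcal/mol, both in electronic energy in the gas phase.

B: And the last pair?

A: Set against B3LYP-D3(BJ)/def2-SVP, ωB97X-D/6-311+G(d,p)//B3LYP-D3(BJ)/def2-SVP raises the barrier, counted from the reactant at its lowest located minimum, by 6.0 kcal/mol, both in electronic energy in the gas phase.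

B: And its partner?

A: Set against B3LYP-D3(BJ)/def2-SVP, ωB97X-D/def2-TZVP//B3LYP-D3(BJ)/def2-SVP raises the barrier, counted from the reactant at its lowest located minimum, by 7.2 kcal/mol, both in electronic energy in the gas phase.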